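The step to read is `n1c(n2c(c1Cc1ccccc1)[n:3]cnc2O)C.C[CH2:2][Br:4]>>c1(O)nc[n+:3]([CH2:2]C)c2c(Cc3ccccc3)nc(C)n12.[Br-:4]`. The substrate is a fused system of a five-membered and a six-membered ring, which share one carbon and one nitrogen. N3 lies in the ring that holds the hydroxyl group. Its two neighbours are a ring carbon bearing hydrogen and the shared carbon, and that shared carbon is bonded to the ring carbon bearing the benzyl group. In the bromoethane, C2 carries a methyl group and Br4. In the product, N3 bears the ethyl group and a formal positive charge, and Br4 is a bromide anion. N3-C2 forms and C2-Br4 breaks in the same step. The change drawn is an SN2 attack on an alkyl halide by the ring nitrogen of a pyridine-type ring. How high is the barrier of this step? What does that figure become when the kind of energy changes, and what when the count opens from another zero? One convention comes in here: the zero is the separate molecules, with gas-phase electronic energy, unless noted. The geometries and energies are those of OrbMol v2, which is a neural network potential. In the calculation the saddle point of this step has a barrier of 30.7 kcal/mol above the isolated molecules, in electronic energy. The next kind of energy is free energy, with low modes treated after Grimme. In that treatment the entropy of each vibration lies between that of a harmonic oscillator and that of a free rotor, the softer vibrations standing closer to the rotor, while zero-point energy and enthalpy stay harmonic. In free energy (298 K, 1 atm, low modes treated after Grimme), the barrier from the separated molecules stands 14.2 kcal/mol above its value in electronic energy. The saddle point then carries a barrier of 44.9 kcal/mol above the isolated molecules, in free energy. From where is the barrier counted? For two partners the count has two possible zeros. The electronic barrier is 4.7 kcal/mol higher from the complex of both partners than from the separate molecules. The calculation puts the saddle point at a barrier of 35.4 kcal/mol above the partners' complex, in electronic energy. The corresponding free-energy value is a barrier of 37.1 kcal/mol above the complex of the two partners, in free energy. One starting conformer lies behind the barrier. The potential mimics ωB97M-V/def2-TZVPD.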